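Which bonds change in this step, `[Ni:2](<-[C:4]1N(C)C(=C(C)N1C)C)([Br:1])[CH2:5][CH2:6]c1c(C)cc(cc1)NC(=O)NS(=O)(c1ccc(cc1)C)=O>>[NiH:2]<-1([Br:1])(<-[CH:6](=[CH2:5]1)c1c(cc(NC(=O)NS(=O)(c2ccc(cc2)C)=O)cc1)C)<-[C:4]1N(C(C)=C(C)N1C)C`? By the drawing, Ni2-H6 forms, and C6-H6 breaks. What happens here is a beta-hydride elimination at nickel. Arrows in the drawing mark ligand atoms that lend electrons to the metal, and arrows from neighbouring carbons stand together for one side-on hold. Behind energies and structures stands OrbMol v2, which is a neural network potential. The ligands of Ni2 at the start include a tetramethyl imidazolylidene carbene and bromide. The chain from Ni2 runs through C5 to C6, and C6 carries an aryl ring. That ring has a methyl group beside its point of attachment and, opposite that point, a urea nitrogen; the far nitrogen of the urea bears a sulfonyl group with a methylphenyl ring. Though it is not drawn, at the start H6 and C6 are already held by Ni2, an agostic contact. In the end form, C5 and C6 sit on Ni2 together as an alkene, with H6 attached to the metal as a hydride.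

The forecaster, which saw a note on the starting form, the drawing and the kind of step, and no number, reasoned that the agostic start had already paid much of the approach cost, leaving mainly the transfer of H6 from C6 to the metal. It weighed the fairly weak bond between nickel and hydrogen against a C6-H6 bond already weakened by the contact, and it settled on a small barrier. It then judged that the strongly donating carbene, lying opposite C5, loosened and polarised Ni2-C5, while the place opposite the weak donor bromide suited a new hydride, and both features seemed likely to trim the barrier further. It took C6 to be benzylic, with the aryl ring helping the growing alkene, though it allowed that the ring methyl might twist that ring and crowd the metal a little, and it gave the remote urea and sulfonyl groups only a minor, mildly helpful role. Finally, it placed the product about level with the start, perhaps slightly above, and concluded that the saddle point came fairly late, with Ni2-H6 only a little beyond a normal nickel hydride.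

What did the calculation find? OrbMol v2 mimics ωB97M-V in def2-TZVPD. The complex was taken as a singlet throughout. The zero is the starting form, with gas-phase electronic energy; a small network taught on like steps at ωB97M-V/def2-TZVPD adjusted the electronic energies and left the geometries unchanged. The path passes through a saddle point 2.4 kcal/mol above the start. The path began from one initial conformer. On the barrier the forecaster said 6.0 kcal/mol, which is 3.6 kcal/mol too high. The end minus the start comes to 0.0 kcal/mol, and the two count as level. In one direction, forward or back, the barrier lies near the method's error. Electronic energies contain no zero-point energy, and a hydrogen moves in this step.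

Start the geometry with the hydrogen, the atom that travels. Ni2-H6 is 1.61 Å in the reactant form, 1.45 Å at the saddle point and 1.45 Å in the product form. On Ni2-H6 in the transition state the forecaster offered 1.49 Å, which is 0.04 Å too long. In the reactant form C6-H6 comes to 1.23 Å. The saddle-point length of C6-H6 is left out, as the method fixes it less well.

Now turn to the carbons it leaves. Ni2-C6 is 2.12 Å in the reactant form. Ni2-C5 is 1.89 Å in the reactant form and 2.00 Å in the transition state. At the transition state C5-C6 reads 1.40 Å; it is 1.48 Å in the reactant form and 1.36 Å in the product form.

Then look at the ligands that stay on the metal. Ni2-C4 stands at 1.90 Å at the saddle, against 1.96 Å in the reactant form and 1.86 Å in the product form. Ni2-Br1 passes from 2.31 Å through 2.37 Å in the transition structure to 2.40 Å. The angle C5-Ni2-Br1 passes from 96° through 93° at the transition state to 91°. At the start C5 stands across Ni2 from C4, at the end the former H6 from Br1; forms with the ligands rearranged were not examined. Just this one step of the cycle was computed.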